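Start at the reactant end of the path: two molecules on the left of the arrow, every bond still as drawn there. The whole step: `C[N-:8][N+:1]#[C:7]c1ccc(F)cc1.N#C/[CH:6]=[CH:5]/C#N>>C[N:8]1[N:1]=[C:7](c2ccc(F)cc2)[C@@H:6](C#N)[C@@H:5]1C#N`.

The step drawn here, read from left to right, is a 1,3-dipolar cycloaddition of a nitrile imine to an alkene.

Note to self, who is who. `C[N-:8][N+:1]#[C:7]c1ccc(F)cc1` is the nitrile imine. Its reacting chain runs N8, N1, C7. N8 carries a methyl group and the formal negative charge. N1 sits in the middle with the formal positive charge and has no substituent of its own, its two neighbours being N8 and C7. C7 is joined to N1 by a triple bond as drawn and carries the aryl group, a phenyl ring whose fluorine stands para to the point of attachment.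

`N#C/[CH:6]=[CH:5]/C#N` is the alkene. Its reacting pair is C6 and C5, joined by a double bond. Each of these two carbons carries one hydrogen and one cyano group, and the two cyano groups are drawn trans across the double bond. Leave the labels off and C6 and C5 are the same kind of carbon.

The right-hand side is `C[N:8]1[N:1]=[C:7](c2ccc(F)cc2)[C@@H:6](C#N)[C@@H:5]1C#N`. Walk around it: N8 to N1, N1 to C7, C7 to C6, C6 to C5, C5 back to N8. That is a ring of five atoms.

Now the bookkeeping. Two bonds form: C7-C6, which joins the carbon end of the chain to one alkene carbon, and N8-C5, which joins the nitrogen end to the other. Nothing breaks. C6-C5 drops to a single bond. C7-N1 is a triple bond on the left and a double bond on the right. N8-N1 is drawn as a single bond on both sides. The formal charges on N8 and N1 are gone on the right.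

The substituents stay where they were. The methyl group remains on N8, which now has three neighbours: the methyl carbon, N1 and C5. The aryl group remains on C7, right next to C6. C6 and C5 each keep their hydrogen and cyano group, and both are stereocentres as drawn in the product.

At the saddle point the reacting atoms N8, N1, C7, C6 and C5 form a ring of five atoms. How far have the two new bonds come by then?

Energies are electronic, at B3LYP-D3(BJ)/def2-SVP in the gas phase, counted from the complex of the two partners; how far a bond has come means the share made of its change in Wiberg bond order between the path's two ends. 3.2 kcal/mol is the barrier, -49.3 kcal/mol the reaction energy. The saddle point has C7-C6 at 2.29 Å (bond order 0.26) and N8-C5 at 2.37 Å (bond order 0.23). At the saddle point the two forming bonds have come 22% of their way on the mean; its class, 273 steps computed alike, has a median of 23%, with eight of ten from 19% to 26%: this step lies inside that span. Of these steps the half with a reaction energy of -56.0 kcal/mol or under has its saddle points at a median of 22%, the other half at 25%: in this class the bonds have come less far at the saddle points of the more downhill steps; this step is of the less downhill half. Taken class by class, 87 classes computed alike: the classes' saddle points lie at a median of 27% in the third with the most downhill median reaction energies (-107.9 kcal/mol to -31.5 kcal/mol), 39% in the middle third, 51% in the third at the uphill end (-9.5 kcal/mol to +39.7 kcal/mol); this step's class, at -56.0 kcal/mol, belongs to the first third; for related steps textbooks know this direction, the more downhill the earlier the saddle point, as the Hammond postulate. On a next step of this step's class allow for 4 points to either side of the class's median: eight of ten or more of its steps lie within that; less far the more downhill that next step is. For steps much like this one the more reliable ωB97M-V/def2-TZVP puts the reaction energy about 9 kcal/mol lower than B3LYP-D3(BJ)/def2-SVP does, which would make it about -58 kcal/mol for this step. At ωB97M-V/def2-TZVP the median reaction energy for this step's class would be about -63 kcal/mol in place of -56.0 kcal/mol.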